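Bonds to make and break in `COC(=O)c1ccc([C@@H](C)[CH:2]=[O+:5][BH3-:4])cc1>>COC(=O)c1ccc([C@@H](C)[CH2:2][O:5][BH2:4])cc1`: H4-C2 forms, B4-H4 breaks. As drawn, from left to right, this step is a hydride shift from boron to carbon in the Lewis adduct of a borane and a carbonyl compound.

Left-hand molecule, for my own later reference: an aldehyde with a borane bound at its oxygen. O5 is double-bonded to C2 and single-bonded to B4, and it carries the formal plus charge. B4 carries the formal minus charge, and the molecule as a whole is neutral. B4 has four neighbours as drawn: O5, H4 and two further hydrogens. C2 has three neighbours: O5, one hydrogen and a carbon stereocentre, drawn with a defined configuration. That stereocentre bears a methyl group, a hydrogen and a benzene ring. The ring has two substituents, para to each other: the stereocentre on one side, and on the opposite carbon a methyl ester, attached through its carbonyl carbon.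

Right-hand molecule: an alkoxyborane, with formal charges on none of its atoms. C2 now holds the former H4 beside its original hydrogen, which makes it a methylene group between the stereocentre and O5. C2-O5 drops to a single bond. O5 has two single bonds, one to C2 and one to B4. B4 has three neighbours: O5 and two hydrogens.

Only the level of the energy changes: the geometries are those of B3LYP-D3(BJ)/def2-SVP; a reaction energy is the difference between the reactant and the product, each at its lowest located minimum; the energies are electronic, in the gas phase. From B3LYP-D3(BJ)/def2-SVP to B3LYP-D3(BJ)/def2-TZVP this step's reaction energy goes from -38.2 kcal/mol to -37.1 kcal/mol; that is a shift of +1.1 kcal/mol. Within the class, over 253 counted steps, the shift has its median at +1.1 kcal/mol; +0.3 kcal/mol to +1.5 kcal/mol holds eight of ten; this step, one of those counted, lies inside that span. With a further step of this class in hand, the class's rule gives its reaction energy at B3LYP-D3(BJ)/def2-TZVP as the one at B3LYP-D3(BJ)/def2-SVP plus 1.1 kcal/mol, with a margin of 0.8 kcal/mol, that span's farthest reach from its median; what the margin covers is the shift's spread among the counted steps, not the error of either level. On this step -38.2 kcal/mol plus 1.1 kcal/mol gives -37.1 kcal/mol, which is the value computed at B3LYP-D3(BJ)/def2-TZVP to the tenth.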